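The groups on the reacting atoms can be read off the drawing: `O=[C:8]1[CH2:9]/[C:2](=C/OC(F)(F)F)[O:5]1>>O=[C:8]=[CH2:9].FC(F)(F)OC=[C:2]=[O:5]`. As drawn, from left to right, this step is a [2+2] cycloreversion of a 4-alkylidene beta-lactone to two ketenes. In the reactant, four atoms make up the ring: C2, O5, C8 and C9. C8 is the lactone carbonyl carbon, with its exocyclic oxygen, and it is bonded to the ring oxygen O5. C9 is a methylene carbon with two hydrogens, lying between the carbonyl carbon and C2. C2 bears, outside the ring, a double bond to a carbon with one hydrogen, and that carbon carries the trifluoromethoxy group through its oxygen. C9-C2 and C8-O5 break, and these two ring bonds share no atom. C9-C8 rises to a double bond, and C8 becomes the central carbon of the unsubstituted ketene `[CH2:9]=[C:8]=O`, with C9 as its methylene end. O5-C2 rises to a double bond, and C2 becomes the central carbon of the ketene `O=C=COC(F)(F)F`, whose other carbon bears the trifluoromethoxy group. As its zero a barrier has the reactant at its lowest located minimum; nothing was optimised in a solvent model: the gas-phase geometries are kept, and the energy in such a model is computed on them as they are; all barriers rest on electronic energies from B3LYP-D3(BJ)/def2-SVP. The barrier of this step is 46.5 kcal/mol in the gas phase, 42.5 kcal/mol in a conductor-like polarizable continuum model of toluene, and the shift is -4.0 kcal/mol. In the class as counted, 55 steps, the median of the shifts is -2.5 kcal/mol, and -3.6 kcal/mol to -1.5 kcal/mol is the span of eight in ten; this step belongs to those counted and lies below that span. Turning to a further step of this class, take 2.5 kcal/mol off its barrier in the gas phase to estimate the one in the conductor-like model of toluene, in most cases within 1.1 kcal/mol, the farthest that the span runs from its median; the margin takes up the spread of the shift: how near a continuum model comes to a real solvent is another matter. For the step at hand, 46.5 kcal/mol less 2.5 kcal/mol gives 44.0 kcal/mol; the calculation in the conductor-like model of toluene gives 42.5 kcal/mol, a distance of 1.5 kcal/mol, outside the margin; the barrier in the gas phase, left as it is, lies 4.0 kcal/mol from the value computed in the conductor-like model of toluene.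

How often such an estimate holds was counted on some computed cases of the class; for further cases it may hold less often.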